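`c1cc([C:1]#[CH:2])co1.C1CO[BH:5]O1`

C2-B5 and C1-H5 have to be made and B5-H5 has to be broken in `c1cc([C:1]#[CH:2])co1.C1CO[BH:5]O1>>c1cc(/[CH:1]=[CH:2]/[B:5]2OCCO2)co1`. As drawn, from left to right, this step is a hydroboration of an alkyne by a free monomeric borane, boron and hydrogen adding to one side over four centres. The alkyne `[CH:2]#[C:1]c1ccoc1` is a furan ring with an ethynyl group on one ring carbon, and one further ring carbon separates that carbon from the ring oxygen. The inner alkyne carbon C1 is bonded to the furan ring, and the terminal carbon C2 carries one hydrogen. C2-C1 is drawn as a triple bond. The borane `[BH:5]1OCCO1` holds boron B5 in a five-membered ring with two oxygens and two methylene carbons, and B5 is bonded to both oxygens and to H5. In the product `[CH:2](=[CH:1]\c1ccoc1)/[B:5]1OCCO1`, C2-C1 is drawn as a double bond: C1 bears the furan ring and the former H5, and C2 bears its hydrogen and B5. The furan ring and the boron ring stand trans across that double bond. Electronic energies in the gas phase, barriers from the separated molecules; both levels on geometries from B3LYP-D3(BJ)/def2-SVP. At M06-2X/def2-TZVP this step's barrier is 36.0 kcal/mol, at ωB97M-V/def2-TZVP 35.3 kcal/mol: a move by -0.7 kcal/mol. Of its class 126 steps are computed alike: for them that move has a median of -0.7 kcal/mol, and eight of ten lie between -1.6 kcal/mol and -0.2 kcal/mol: this step lies inside that span. The class moves by -0.7 kcal/mol in the median, by less than its allowance; on a single step the median may help or not; for a next step computed alike, put the ωB97M-V/def2-TZVP barrier at the M06-2X/def2-TZVP barrier plus the class's median, allowance 0.9 kcal/mol: eight of ten or more of the steps counted came within the allowance. If nothing is added, this step's barrier at M06-2X/def2-TZVP is 0.7 kcal/mol off the one at ωB97M-V/def2-TZVP; once the median is added the distance is 0.0 kcal/mol (the sum: 35.3 kcal/mol): within the allowance. This step belongs to the 126 steps counted.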